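The groups at the reacting atoms can be read from the drawing of the step: `C/[CH:2]=[CH:7]/N.N/[CH:5]=[N:4]\O>>C[C@H:2]1[C@H:5](N)[N:4](O)[C@@H:7]1N`. In this step, as in every member of its class, a carbon-carbon bond forms, a carbon-nitrogen bond forms, a carbon-carbon double bond becomes a single bond and a carbon-nitrogen double bond becomes a single bond; the members are steps that start from two molecules, all from a public data set and recomputed here. Membership goes by the changing bonds and by which of them share an atom, not by what else the molecules bear; the largest member has 10 non-hydrogen atoms. The first molecule, `C/[CH:2]=[CH:7]/N`, is an enamine. Its double bond joins C2 and C7: C2 bears a methyl group and one hydrogen, C7 an amino group and one hydrogen, and the methyl and amino groups lie trans across that bond. The second molecule, `N/[CH:5]=[N:4]\O`, is formamidoxime. Its double bond joins C5 and N4: C5 bears an amino group and one hydrogen, N4 a hydroxy group, and the amino and hydroxy groups lie cis across that bond. C2-C5 forms between the methyl-bearing alkene carbon and the carbon of the second molecule. C7-N4 forms between the amino-bearing alkene carbon and the hydroxy-bearing nitrogen. In the same step, C7-C2 drops to a single bond and C5-N4 drops to a single bond. At the saddle point the reacting atoms form a ring of four atoms. The product is an azetidine, with a new four-membered ring of C2, C5, N4 and C7; the methyl group stands on C2, amino groups on C5 and C7, and the hydroxy group on N4, and all three ring carbons are stereocentres. Gas phase, electronic energies, barriers from the separated molecules; the geometries come from B3LYP-D3(BJ)/def2-SVP. The barrier of this step: 55.4 kcal/mol at B3LYP/def2-SVP; 48.6 kcal/mol at B3LYP-D3(BJ)/def2-SVP; the move, -6.8 kcal/mol. Of its class 85 steps are computed alike: for them that move has a median of -7.2 kcal/mol, and eight of ten lie between -8.4 kcal/mol and -5.9 kcal/mol: this step lies inside that span. For a next step of this class computed alike, add the class's median to its barrier at B3LYP/def2-SVP and allow 1.3 kcal/mol either way for the barrier at B3LYP-D3(BJ)/def2-SVP: of the steps counted, eight of ten or more bear that out. Left as it stands, this step's 55.4 kcal/mol at B3LYP/def2-SVP lies 6.8 kcal/mol from its barrier at B3LYP-D3(BJ)/def2-SVP; adding the median gives 48.2 kcal/mol and leaves 0.4 kcal/mol: within the allowance. The 85 steps counted include this step.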